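The methyl member: `C[C:5](=[O:1])[C:9](C(F)F)=[C:4]=[O:6].C[C:7]#[CH:3]>>C[c:5]1[o:1][c:7](C)[cH:3][c:4](=[O:6])[c:9]1C(F)F`. The methoxy member: `C[C:5](=[O:1])[C:9](C(F)F)=[C:4]=[O:6].CO[C:7]#[CH:3]>>CO[c:7]1[o:1][c:5](C)[c:9](C(F)F)[c:4](=[O:6])[cH:3]1`. As drawn, from left to right, either reaction is a [4+2] cycloaddition of an alpha-oxoketene with an alkyne to a 4H-pyran-4-one.

The single change: the group on C7 is methyl in the methyl member and methoxy in the methoxy member. The alpha-oxoketene is the same molecule in both. Its acetyl group has C5 double-bonded to O1, and C5 is attached to C9. C9 carries a difluoromethyl group and is double-bonded to C4, which is double-bonded to O6. The other partner is a terminal alkyne, C7 triple-bonded to C3, with a hydrogen on C3. Two bonds form in both reactions: O1-C7 and C4-C3. Nothing breaks outright; existing bonds change their order. O1-C5 drops to a single bond, C9-C4 drops to a single bond, C5-C9 rises to a double bond, and C7-C3 goes from triple to double. The varied group sits directly on a reacting atom: C7, which gains the new bond to O1. It also stands next to C3. Each product is a six-membered ring of O1, C5, C9, C4, C3 and C7, with O6 as the ketone oxygen on C4, a methyl group on C5, difluoromethyl on C9, and the member's own group still on C7.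

The zero of both barriers is the separated molecules; the numbers compared are electronic energies at B3LYP-D3(BJ)/def2-SVP; no structure is optimised anew in the solvent model: the geometries are the gas-phase ones; gaps of 1.0 kcal/mol or less are left uncalled. For the methyl member the barrier in the gas phase is 11.5 kcal/mol, for the methoxy member it is 2.8 kcal/mol; the gap is 8.7 kcal/mol, and the lower barrier is the methoxy member's. In a conductor-like polarizable continuum model of toluene the calculation gives 12.6 kcal/mol for the methyl member and 4.5 kcal/mol for the methoxy member; the methoxy member's is the lower by 8.1 kcal/mol. Going from the gas phase to the conductor-like model of toluene, the barrier of the methyl member moves by +1.1 kcal/mol, that of the methoxy member by +1.7 kcal/mol; taken as the methoxy member's barrier less the methyl member's, the gap is -8.7 kcal/mol in the gas phase and -8.1 kcal/mol in the conductor-like model of toluene, a move of 0.6 kcal/mol. Across 299 counted pairs of 216 reactions in this class, the median size of a barrier's move is 1.4 kcal/mol, that of a gap's move 0.2 kcal/mol; 0.4 kcal/mol or less is the move of eight gaps in ten; counted over the 196 pairs whose gap is called in the gas phase: the same order in the conductor-like model of toluene in 181, the other order in none, too close to call in 15; this pair is among those counted. As for a further pair of this class, the gap in the conductor-like model of toluene is estimated as the gap in the gas phase, plus or minus 0.4 kcal/mol in eight cases of ten; against a gap's 0.2 kcal/mol, a barrier's own median move is 1.4 kcal/mol: twice as much or more; what is counted is what the change of medium does to a pair's gap, not the error of the continuum model. This pair's own move of the gap, 0.6 kcal/mol, lies beyond the 0.4 kcal/mol that covers eight cases of ten; the pair's order holds: the methoxy member has the lower barrier in the gas phase and in the conductor-like model of toluene.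

How often such an estimate holds was counted on some computed cases of the class; for further cases it may hold less often.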